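Which bonds are made and broken in the step `C[C:8]1=[CH:5][CH:2]=[C:9](C=O)[CH2:10][S:7](=O)(=O)[CH2:1]1>>C[C:8](/[CH:5]=[CH:2]\[C:9](C=O)=[CH2:10])=[CH2:1].O=[S:7]=O`, and what stands on each of its two sides?

C10-S7 and C1-S7 break, C10-C9, C8-C1 and C2-C5 each rise to a double bond, and C5-C8 and C9-C2 each drop to a single bond. As drawn, from left to right, this step is a cheletropic loss of sulfur dioxide from a 2,7-dihydrothiepine 1,1-dioxide to a hexa-1,3,5-triene whose middle double bond is cis along the chain.

The left side is one molecule, a seven-membered ring of six carbons and one sulfur. In this ring S7 carries two oxygens and is bonded to the methylene carbons C1 and C10. C1 is bonded to C8, which carries a methyl group. C5 and C2 each hold one hydrogen and link C8 to C9, which carries a formyl group and is bonded to C10. The right side holds two molecules. One is sulfur dioxide, in which S7 is bonded to two oxygens alone. The other is an open chain of six carbons, with C1 at one end, C10 at the other, and C8, C5, C2 and C9 between them in that order.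

By reaction energy is meant the difference between the separate, relaxed molecules of the two sides; the two levels differ in how the energy is computed, not in the structures: the geometries are those of B3LYP-D3(BJ)/def2-SVP; electronic energies in the gas phase are used throughout. From B3LYP-D3(BJ)/def2-SVP to B3LYP-D3(BJ)/def2-TZVP this step's reaction energy goes from 21.9 kcal/mol to 24.7 kcal/mol, a shift of +2.8 kcal/mol. For this class (137 counted steps), shifts run from +1.7 kcal/mol to +3.9 kcal/mol in eight cases of ten, with a median of +3.2 kcal/mol; among those counted, this step lies inside that span. On a further step of the class, the class's rule gives that step's reaction energy at B3LYP-D3(BJ)/def2-TZVP as the one at B3LYP-D3(BJ)/def2-SVP plus 3.2 kcal/mol; 1.5 kcal/mol is the margin (how far that span reaches from its median); it is the shift's spread that the margin measures: how near either level comes to the true value is another matter. On this step: 21.9 kcal/mol plus 3.2 kcal/mol gives 25.1 kcal/mol; the calculation at B3LYP-D3(BJ)/def2-TZVP has 24.7 kcal/mol; the two values lie 0.4 kcal/mol apart, inside the margin.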